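Which bonds have to be made and broken in `C[N+:2](C)(C)[N-:8][C:1](=[O:5])[c:6]1ccccc1Cl>>C[N:2](C)C.Clc1cccc[c:6]1[N:8]=[C:1]=[O:5]`?

As drawn, from left to right, this step is a Curtius-type rearrangement of an N-acyl aminimide, the carbon group passing from the acyl carbon to nitrogen as the tertiary amine leaves.

C6-N8 forms, while C6-C1 and N8-N2 break. C1-N8 rises to a double bond.

What does the reactant hold at these atoms? N2 carries three methyl groups and a formal positive charge. N8 has a formal negative charge and is bonded to N2 and to C1. C1 is a carbonyl carbon, double-bonded to O5 and bonded to C6.

What does C6 belong to? It is a member of a six-membered benzene ring, and the ring carbon next to it bears a chlorine atom.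

What comes out at the end? One product is trimethylamine, with N2 neutral. The other is an aryl isocyanate, whose chain of C6, N8, C1 and O5 carries no formal charge.

One level serves throughout, B3LYP-D3(BJ)/def2-SVP, and the energies are electronic; as its zero a barrier has the reactant at its lowest located minimum; a solvent model enters by single points alone, on the geometries optimised in the gas phase.

For this step a barrier of 35.4 kcal/mol in a conductor-like polarizable continuum model of acetonitrile stands beside one of 35.1 kcal/mol in the SMD (solvation model based on density) continuum model of acetonitrile; that makes a shift of -0.3 kcal/mol.

With 33 steps of this class counted, the shift of the barrier has -0.3 kcal/mol as its median and -0.4 kcal/mol to -0.1 kcal/mol as the span of eight in ten; this step is one of the counted; it lies within that span.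

Where a further step of this class comes in, its barrier in the conductor-like model of acetonitrile less 0.3 kcal/mol stands for the one in the SMD model of acetonitrile, plus or minus 0.2 kcal/mol, the span's greatest distance from the median; what the margin covers is the shift's spread among the counted steps, not a model's error; the margin of this class is larger than half of its median shift (0.2 kcal/mol against 0.3 kcal/mol): in eight of ten counted steps the barrier shifts the same way, by -0.4 kcal/mol at one end and -0.1 kcal/mol at the other, so the class gives the direction and not the size.

For the step at hand, 35.4 kcal/mol less 0.3 kcal/mol gives 35.1 kcal/mol, the very value computed in the SMD model of acetonitrile, to the tenth; had nothing been taken off, 0.3 kcal/mol would lie between the two.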